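Which bonds have to be made and broken in `CC(C)(C)/[C:5](=[CH:4]/[CH:3]=[N:8]/C)[O:7][C:9](C)=O>>CC(C)(C)[C:5](/[CH:4]=[CH:3]\[N:8](C)[C:9](C)=O)=[O:7]`? The new bond is N8-C9, and O7-C9 breaks. The step drawn here, read from left to right, is a 1,5-shift of an acyl group from oxygen to nitrogen.

Let us see what you have on the left, reading along the chain from C5. C5 carries a tert-butyl group and O7, and a double bond joins it to C4. C4 bears one hydrogen and is joined by a single bond to C3. C3 bears one hydrogen too, and a double bond joins it to N8, the imine nitrogen, which carries a methyl group. And O7? It links C5 to C9, the acetyl carbon, and C9 bears a methyl group and a carbonyl oxygen of its own. So you are looking at an enol acetate with an imine at the other end of its chain.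

What travels? The acetyl group, with C9 as its point of attachment: it leaves O7 and arrives at N8. How many atoms lie between those two ends? Three carbons, C5, C4 and C3.

What happens to the bonds of that chain? C5-O7 rises to a double bond, and C4-C5 drops to a single bond. C3-C4 rises to a double bond, and N8-C3 drops to a single bond. No hydrogen changes its place, and neither molecule holds a ring as drawn.

The product has a ketone at C5, with O7 as its oxygen, and an alkene between C3 and C4. N8 now bears C3, C9 and its methyl group, which makes it an amide nitrogen.

Geometries from B3LYP-D3(BJ)/def2-SVP; on them electronic energies in the gas phase, barriers from the reactant at its lowest located minimum. From B3LYP-D3(BJ)/def2-SVP to ωB97M-V/def2-TZVP this step's barrier goes from 7.4 kcal/mol to 9.5 kcal/mol: by +2.1 kcal/mol. The 96 steps of its class computed alike show +2.3 kcal/mol in the median for that change, eight of ten between +1.2 kcal/mol and +3.1 kcal/mol: this step lies inside that span. In eight of ten or more of these steps the class's median, added to the barrier at B3LYP-D3(BJ)/def2-SVP, gave the barrier at ωB97M-V/def2-TZVP to within 1.1 kcal/mol: on a next step of the class computed alike allow for that much. This step's own sum, 9.7 kcal/mol, misses its barrier at ωB97M-V/def2-TZVP by 0.2 kcal/mol: within the allowance; taken as it is, the barrier at B3LYP-D3(BJ)/def2-SVP misses that at ωB97M-V/def2-TZVP by 2.1 kcal/mol; this step is itself among the 96 steps counted.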